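When `ClC1=CC=CCC1` meets `C=CC(N)=O`, how many ways can the two join, and how high is the barrier on each?

Start with the ring of six reacting atoms in which the bonds change. Four of them belong to the diene, `Cl[C:5]1=[CH:1][CH:7]=[CH:9]CC1`: C5, which carries the chlorine, then C1, C7 and C9. The other two belong to `NC(=O)[CH:3]=[CH2:8]`: C3, which carries the amide group, and C8, its methylene end. Two new bonds form between the ends of these two chains. C1-C7 rises to a double bond. C5-C1, C7-C9 and C3-C8 each drop to a single bond.

The fork lies in which end meets which. On the ortho branch, C5-C3 and C9-C8 are the new bonds, here written for exo ortho: `Cl[C:5]1=[CH:1][CH:7]=[CH:9]CC1.NC(=O)[CH:3]=[CH2:8]>>NC(=O)[C@@H:3]1[C@:5]2(Cl)CC[C@@H:9]([CH:7]=[CH:1]2)[CH2:8]1`. On the meta branch, C5-C8 and C9-C3 are the new bonds, here written for exo meta: `Cl[C:5]1=[CH:1][CH:7]=[CH:9]CC1.NC(=O)[CH:3]=[CH2:8]>>NC(=O)[C@@H:3]1[C@@H:9]2CC[C@@:5](Cl)([CH:1]=[CH:7]2)[CH2:8]1`. Each branch also goes by two names, exo and endo. That gives four paths, each with its own product: exo ortho `NC(=O)[C@H]1C[C@@H]2C=C[C@@]1(Cl)CC2`, exo meta `NC(=O)[C@H]1C[C@]2(Cl)C=C[C@H]1CC2`, endo meta `NC(=O)[C@@H]1C[C@]2(Cl)C=C[C@H]1CC2` and endo ortho `NC(=O)[C@H]1C[C@H]2C=C[C@]1(Cl)CC2`.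

Two questions stay open for each path. How far has each new bond come at the transition state, and how high is the barrier? The bond orders are of Wiberg's kind, in the IAO basis, at B3LYP-D3(BJ)/def2-SVP.

Exo ortho comes up now. The optimised structure has 2.46 Å for C5-C3 and 2.11 Å for C9-C8 at the transition state of the exo ortho path. How far has each bond come? C5-C3 has made 28% of its change in bond order, and C9-C8 has made 43% of its change in bond order. Now the energy. Unless something else is named, an energy here is an electronic energy at ωB97M-V/def2-TZVP on geometries from B3LYP-D3(BJ)/def2-SVP in the gas phase, and a barrier is counted from the separated molecules. Here the calculation finds a barrier on the exo ortho path of 16.9 kcal/mol in electronic energy above the separated molecules at ωB97M-V/def2-TZVP//B3LYP-D3(BJ)/def2-SVP in the gas phase.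

Exo meta makes the other pair of bonds, C5-C8 and C9-C3. The computed geometry has 2.16 Å for C5-C8 and 2.38 Å for C9-C3 at the transition state of the exo meta path. C5-C8 has made 40% of its change in bond order, and C9-C3 has made 30% of its change in bond order. This path comes to a barrier on the exo meta path of 18.2 kcal/mol in electronic energy above the separated molecules at ωB97M-V/def2-TZVP//B3LYP-D3(BJ)/def2-SVP in the gas phase.

Endo meta makes the same two bonds. Its optimised geometry shows 2.17 Å for C5-C8 and 2.35 Å for C9-C3 at the transition state of the endo meta path. C5-C8 has made 39% of its change in bond order, and C9-C3 has made 30% of its change in bond order. This path has a barrier on the endo meta path of 17.9 kcal/mol in electronic energy above the separated molecules at ωB97M-V/def2-TZVP//B3LYP-D3(BJ)/def2-SVP in the gas phase.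

Endo ortho returns to C5-C3 and C9-C8 as the new bonds. The computed structure has 2.43 Å for C5-C3 and 2.10 Å for C9-C8 at the transition state of the endo ortho path. C5-C3 has made 27% of its change in bond order, and C9-C8 has made 44% of its change in bond order. This path shows a barrier on the endo ortho path of 16.4 kcal/mol in electronic energy above the separated molecules at ωB97M-V/def2-TZVP//B3LYP-D3(BJ)/def2-SVP in the gas phase.

How do the four sit against one another? Over all four, the barriers span a range of 1.8 kcal/mol between the lowest and the highest value of the barrier in electronic energy above the separated molecules at ωB97M-V/def2-TZVP//B3LYP-D3(BJ)/def2-SVP in the gas phase in the series. Within the exo pair, the barrier in electronic energy above the separated molecules at ωB97M-V/def2-TZVP//B3LYP-D3(BJ)/def2-SVP in the gas phase on the exo ortho path, 16.9 kcal/mol, is lower than that on the exo meta path, 18.2 kcal/mol. Within the endo pair, the barrier in electronic energy above the separated molecules at ωB97M-V/def2-TZVP//B3LYP-D3(BJ)/def2-SVP in the gas phase on the endo meta path, 17.9 kcal/mol, is higher than that on the endo ortho path, 16.4 kcal/mol. For the two ortho paths, the barrier in electronic energy above the separated molecules at ωB97M-V/def2-TZVP//B3LYP-D3(BJ)/def2-SVP in the gas phase of the endo ortho path and that of the exo ortho path lie 0.5 kcal/mol apart, which counts as about the same. The endo ortho path and the exo ortho path lie too close to name a winner.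

What sets the transition states apart? Which of the two new bonds has come further on each ortho path? At the transition state of the exo ortho path, C5-C3 is less advanced than C9-C8. On the endo side, at the transition state of the endo ortho path, C5-C3 is less advanced than C9-C8. And where along the way do the transition states stand? The transition state is early in all four paths.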